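`CCC(=O)[N-:9][N+:2](C)=[CH2:6].C1CC1[C:5]#[CH:7]`

On the nitrogen N9 of `CCC(=O)[N-:9][N+:2](C)=[CH2:6]` sits a propanoyl group, joined through its carbonyl carbon, and N9 bears the formal negative charge. Its neighbour N2 bears the formal positive charge, carries a methyl group and is double-bonded to the methylene carbon C6. In `C1CC1[C:5]#[CH:7]` the triple bond joins C5, which carries a cyclopropyl group, to the terminal carbon C7, which carries one hydrogen. The reaction as drawn is `CCC(=O)[N-:9][N+:2](C)=[CH2:6].C1CC1[C:5]#[CH:7]>>CCC(=O)[N:9]1[N:2](C)[CH2:6][CH:7]=[C:5]1C1CC1`. As drawn, from left to right, this step is a 1,3-dipolar cycloaddition of an azomethine imine to an alkyne.

Two bonds form: C6-C7 joins the methylene carbon to the terminal alkyne carbon, and N9-C5 joins the nitrogen that carries the propanoyl group to the carbon that carries the cyclopropyl group. C6-N2 drops to a single bond. The triple bond C7-C5 is drawn double in the product. The product `CCC(=O)[N:9]1[C:5](C2CC2)=[CH:7][CH2:6][N:2]1C` holds a five-membered ring and no formal charges. Its ring atoms are N9, N2, C6, C7 and C5; the propanoyl group stays on N9, the methyl group on N2 and the cyclopropyl group on C5.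

By bond order is meant the Wiberg bond order in the IAO basis, by charge the IAO charge. The setting, unless another is named: electronic energy, B3LYP-D3(BJ)/def2-SVP, the gas phase, with a barrier measured from the complex of the two partners. The atoms to look at along the path are C6 and C7, then N9 and C5. The point at 3% of the stretch of the path in which the bonds change has an electronic energy at B3LYP-D3(BJ)/def2-SVP in the gas phase of 6.8 kcal/mol above the complex of the two partners, with 2.64 Å for C6-C7 (bond order 0.07), 2.73 Å for N9-C5 (0.05).

Where does the transition state lie? The transition state is reached at 30% of the stretch of the path in which the bonds change. How high is the barrier there? In the calculation the path crosses a barrier of 11.9 kcal/mol above the complex of the two partners, in electronic energy at B3LYP-D3(BJ)/def2-SVP in the gas phase. Beside it the calculation sets a barrier of 15.5 kcal/mol above the complex of the two partners, in electronic energy at ωB97M-V/def2-TZVP//B3LYP-D3(BJ)/def2-SVP in the gas phase. How far have the two forming bonds changed at that point? The two forming bonds have made 26% of their change in bond order at the transition state, on average: by that measure (under 40% early, over 60% late) it is early; where it lies on the way, in per cent of the stretch, is another measure. Which of the two has come further there? At the transition state, C6-C7 is further along than N9-C5.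

Do the two bonds change together or one after the other? Along the path N9-C5 lags behind C6-C7. Along the path the bonds change in one stage. How far along the stretch does each new bond reach the midpoint of its change? C6-C7 has made half of its change by 38% of the stretch of the path in which the bonds change, and N9-C5 has made half of its change by 63% of that stretch.

The bonds C6-C7 and N9-C5 are again the ones to read. The point at 75% of the stretch of the path in which the bonds change has an electronic energy at B3LYP-D3(BJ)/def2-SVP in the gas phase of 16.6 kcal/mol below the complex of the two partners, with 1.55 Å for C6-C7 (bond order 0.95), 1.94 Å for N9-C5 (0.68). The point at 75% of that stretch is not the path's end: its energy stands 37.9 kcal/mol above the minimum at the product end of the path. The computed balance of the step is a reaction energy that comes to -54.5 kcal/mol between the minima at the two ends of the path, in electronic energy at B3LYP-D3(BJ)/def2-SVP in the gas phase.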